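A: Here is the step as drawn: `O=C[C:7](CCCC/[CH:3]=[CH:4]/[CH:6]=[CH2:8])=[CH2:2]>>O=C[C@@:7]12CCCC[C@@H:3]1[CH:4]=[CH:6][CH2:8][CH2:2]2`. The forecaster's first thought was that the aldehyde group on C7 would withdraw electron density from the alkene and would do so most strongly at C2.

B: What class of step are we looking at?

A: As drawn, from left to right, this step is an intramolecular Diels-Alder reaction.

B: And what has to change in the bonds?

A: Two bonds form, C8-C2 and C3-C7. C6-C4 rises to a double bond, while C8-C6, C4-C3 and C2-C7 each drop to a single bond. The four-carbon tether links C3 to C7 on both sides of the step.

B: How were the two new bonds weighed against each other?

A: The forecaster expected the ends of the diene to be electron rich, so the strongest interaction should lie between C8 and C2. It reasoned that C7 would be less electrophilic. It also reasoned that the tether would pull C3 toward C7 at an awkward angle, so C3-C7 should stay long.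

B: And the height of the climb?

A: The forecaster expected the aldehyde group to bring the barrier down. It expected gathering the new ring into the cis fusion to cost something. It also reasoned that the reactant would have to leave its extended lowest minimum for a folded form, which would add to the climb.

B: What look did that give the saddle point?

A: The forecaster concluded that the transition state would be central overall, with one bond short, one long and the diene only partly flattened.

B: Now the calculation. Where do the energies stand?

A: Here the level is ωB97M-V/def2-TZVP//B3LYP-D3(BJ)/def2-SVP in the gas phase, energies are told in electronic energy and a barrier is measured from the reactant at its lowest located minimum, save where something else is named. Across the whole step the calculation has a reaction energy of -39.8 kcal/mol between the reactant and the product, each at its lowest located minimum, in electronic energy at ωB97M-V/def2-TZVP//B3LYP-D3(BJ)/def2-SVP in the gas phase. For the climb it gives a barrier of 24.2 kcal/mol above the reactant at its lowest located minimum, in electronic energy at ωB97M-V/def2-TZVP//B3LYP-D3(BJ)/def2-SVP in the gas phase. The blind forecast of 23.0 kcal/mol for the barrier in electronic energy above the reactant at its lowest located minimum at ωB97M-V/def2-TZVP//B3LYP-D3(BJ)/def2-SVP in the gas phase came out 1.2 kcal/mol too low, which counts as a hit.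

B: What about the geometry of the saddle point?

A: The optimised structure has C8-C2 at 2.14 Å at the transition state. The forecast of 2.12 Å for C8-C2 came out 0.02 Å too short, which counts as a hit.

B: And the other new bond?

A: There the saddle point shows C3-C7 at 2.51 Å. The forecast of 2.45 Å for C3-C7 came out 0.06 Å too short, which counts as a hit. The path finishes with C8-C2 at 1.54 Å at the product end of the path and C3-C7 at 1.57 Å.

B: What motion carries the structure across the saddle point?

A: The structure has a single imaginary frequency of 407i cm-1, and of the stretching of the two forming bonds in the imaginary mode, C8-C2 makes up 74%.

B: How far have the bonds come at that point?

A: By bond order is meant the Wiberg bond order in the IAO basis, by charge the IAO charge, at B3LYP-D3(BJ)/def2-SVP. The computed values are a C8-C2 bond order of 0.41 at the transition state and a C3-C7 bond order of 0.21. C8-C2 has made 41% of its change in bond order, and C3-C7 has made 22% of its change in bond order.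

B: And both new bonds taken as a pair?

A: The two forming bonds have made 32% of their change in bond order on average. Along the reaction coordinate, the path has a single stage. The blind forecast that the transition state would be central does not hold: the saddle point is early.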